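Student: How close can someone come to the barrier and the transition-state geometry of this step from the drawn structures alone?

Let us begin with what the forecaster could see. It had the reactant `[H]/N=[C:9](/N)[NH:5][N:3]=[C:8](C)C` and the product `[H]/N=[C:9](/N)[N+:3](=[C:8](C)C)[NH-:5]`, the list of the bonds that change, the method and the medium. It had no energy, no distance and no bond order from the calculation.

The drawings themselves say a good deal. In the reactant, the amidine carbon C9 is attached to N5, and N5 is attached to N3, which carries a double bond to C8 with its two methyl groups. In the product, C9 sits on N3. So C9-N3 forms and N5-C9 breaks, while the link between N5 and N3 is drawn in both structures. The product is drawn with a formal positive charge on N3 and a formal negative charge on N5. The three reacting atoms, C9, N5 and N3, make up a three-membered ring at the transition state.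

From here the forecaster reasoned toward the energy. It reasoned that the reactant was a stabilized conjugated system, with the lone pair of N5 spread toward both neighbouring C=N bonds. The product, in the forecaster's view, would lie high above it, since nothing in the gas phase would steady the separated charges. The forecaster argued that a migrating carbon would gain less from bridging two nitrogens than a hydrogen would. It thought that the amidine would have to turn out of conjugation with N5 to reach the bridged arrangement. The methyl groups on C8 were expected to help the emerging positive character on N3 only slightly. All this led the forecaster to expect a costly step.

For the geometry, the forecaster inferred that a transition state on such a climb should look like the product. The new bond should then be fairly well made, and the old bond should be stretched beyond the new one.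

Now to the calculation, geometry before energy. The saddle point shows lengths of 1.55 Å for C9-N3 and 1.78 Å for N5-C9 at the transition state. For reference, the calculation gives an N5-C9 distance of 1.41 Å at the reactant end of the path and a C9-N3 distance of 1.47 Å at the product end of the path. To judge how far each bond has come we need a measure: bond orders are Wiberg bond orders in the IAO basis and charges are IAO charges, at B3LYP-D3(BJ)/def2-SVP. On that measure, C9-N3 has covered 75% of the way to its product bond order at the transition state, and N5-C9 has covered 55% of the way to its product bond order. The charges belong to the same view of the ring: the calculation gives a charge of -0.29 e on N5 at the reactant end of the path and a charge of -0.47 e on N5 at the transition state.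

Then the energies, with their convention stated once: energies are given in electronic energy at ωB97M-V/def2-TZVP//B3LYP-D3(BJ)/def2-SVP in the gas phase, unless something else is named, and a barrier is counted from the minimum at the reactant end of the path. The calculation gives a reaction energy of 30.1 kcal/mol in electronic energy between the minima at the two ends of the path at ωB97M-V/def2-TZVP//B3LYP-D3(BJ)/def2-SVP in the gas phase. For the climb to the three-membered ring it gives a barrier of 67.5 kcal/mol in electronic energy above the minimum at the reactant end of the path at ωB97M-V/def2-TZVP//B3LYP-D3(BJ)/def2-SVP in the gas phase.

With both sides laid out, we can go through the items one at a time. On the position of the saddle point along the path: the blind forecast that the transition state would be late holds: the saddle point is late. On the forming bond: the blind forecast of 1.70 Å for C9-N3 at the transition state came out 0.15 Å too long, which counts as a hit. On the breaking bond: the forecast of 1.85 Å for N5-C9 came out 0.07 Å too long, which counts as a hit. On the height of the barrier: the blind forecast of 52.0 kcal/mol for the barrier in electronic energy above the minimum at the reactant end of the path at ωB97M-V/def2-TZVP//B3LYP-D3(BJ)/def2-SVP in the gas phase came out 15.5 kcal/mol too low.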